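Two bonds have to break in `O=[C:6]1[O:3][CH2:4][CH:8]=[CH:2][C@H:5]1c1ccccn1>>O=[C:6]=[O:3].c1ccc(/[CH:5]=[CH:2]/[CH:8]=[CH2:4])nc1`: C5-C6 and C4-O3. None has to form between atoms that were apart, and that is what a synthetic chemist notices straight away: everything else is a change of bond order between neighbours that are already joined.

The starting material, `O=[C:6]1[O:3][CH2:4][CH:8]=[CH:2][C@H:5]1c1ccccn1`, is a six-membered lactone. Walk round the ring. C6 is the carbonyl carbon, O3 is the ring oxygen on it, C4 is a methylene, C8 and C2 are the two alkene carbons, and C5 is the ring carbon that carries one hydrogen and a second six-membered ring holding one nitrogen, attached through the carbon next to that nitrogen. C5 is a stereocentre as drawn.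

Cutting C5-C6 takes the carbonyl carbon off the carbon with the nitrogen ring. Cutting C4-O3 takes the ring oxygen off the methylene. The fragment that leaves holds C6, O3 and the carbonyl oxygen. It is carbon dioxide, `O=[C:6]=[O:3]`, and O3-C6 rises to a double bond in it, alongside the carbonyl bond already there.

What stays behind is a chain of four carbons, C5, C2, C8 and C4, with the nitrogen ring at the C5 end. Each end of that chain has lost a bond, and the double bond in the middle has to move: C5-C2 and C8-C4 rise to double bonds, and C2-C8 drops to a single bond. The result is the diene `[CH2:4]=[CH:8]/[CH:2]=[CH:5]/c1ccccn1`, with a methylene end at C4, and C5 is now an alkene carbon, so the stereocentre is gone. No reagent stands on either side of the arrow: one lactone gives two products.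

How high is the barrier to this one molecule coming apart?

Each number in a solvent rests on single points at the gas-phase geometries, in electronic energy at B3LYP-D3(BJ)/def2-SVP, and is set against the gas phase; the barrier is counted from the minimum at the reactant end of the path; up to 0.5 kcal/mol counts as about the same. For the lactone losing carbon dioxide, the calculation finds a barrier of 35.6 kcal/mol in the gas phase. In the conductor-like model acetonitrile lowers the barrier by 1.3 kcal/mol and toluene lowers it by 0.6 kcal/mol. In SMD acetonitrile lowers the barrier by 0.8 kcal/mol and toluene lowers it by 0.2 kcal/mol: the second counts as about the same as in the gas phase. Which of the two continuum models is used, the conductor-like one or SMD, moves the barrier by no more than 0.5 kcal/mol for either solvent. The charges are IAO charges. The labelled atoms are the ring atoms of the lactone as drawn, C5, C6, O3, C4, C8 and C2: C5-C6 and C4-O3 break, C5-C2, C8-C4 and O3-C6 rise to double bonds, and C2-C8 drops to a single bond. At the transition state the labelled atoms bear about as much charge, signs aside, as at the reactant end of the path. In every 100 steps computed alike whose labelled atoms bear about as much charge, signs aside, at the transition state, acetonitrile in the conductor-like model lowers the barrier in 55, raises it in 12 and leaves it about the same in 33: this step belongs to the 55 with the lower barrier; in SMD acetonitrile lowers this step's barrier.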